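`c1cc(S(=O)(C2CN(C(N)=O)C2)=O)cc2c1n([CH2:6][C:7]1([CH2:1][CH2:5][O:3][CH2:4][CH2:8]1)[OH:2])c(n2)CC(C)(C)C`

A benzimidazole sits at the centre and carries two other rings, each on its own tether: a methylene, C6, links one imidazole nitrogen to C7 of a tetrahydropyran, and a sulfonyl group links the benzene part to an azetidine, whose nitrogen holds a urea. A neopentyl group hangs from the imidazole carbon between the two nitrogens. `c1cc(S(=O)(C2CN(C(N)=O)C2)=O)cc2c1n([CH2:6][C:7]1([CH2:1][CH2:5][O:3][CH2:4][CH2:8]1)[OH:2])c(n2)CC(C)(C)C` You asked what barrier stands in the way of the motion marked on this drawing. Begin by reading the moving part: C8-C4-O3-C5-C1-C7 is the ether ring itself, with O3 across from C7, and C7 holds both the hydroxyl oxygen O2 and the methylene C6. What happens here is a tetrahydropyran ring passing out of its chair. C6 on C7 is equatorial and O2 on C7 is axial in the starting chair. A neural network potential named OrbMol v2 produced both geometries and energies. A chair with an axial group need not be the lower of the ring's two chairs.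

The forecaster reasoned from the drawing that leaving the chair forced the ring torsions through near-eclipsed arrangements, at a cost a little below that of cyclohexane, as the carbon-oxygen bonds were shorter and the oxygen carried no hydrogens. The groups on C7 seemed to change this only a little: the hydroxyl was small and offered little strain to release, the benzimidazole on the methylene could rotate clear of the ring, and the double substitution stiffened the torsions around that carbon, nudging the barrier upward. The neopentyl and the sulfonyl azetidine urea lay far away and were judged spectators, as long as the side chain kept its conformation. The forecaster placed the twist-boat above the chair on account of leftover eclipsing. Yet the twist-boat brought C7 and O3 nearer, and in the gas phase the hydroxyl hydrogen on O2 could lean toward O3 in a weak hydrogen bond across the ring, which the chair did not allow. That was thought to recover a little energy, unless the hydroxyl was already engaged with the aromatic system at the start, and the forecaster committed to a slightly reduced end energy with a normal barrier.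

Here is what the calculation found, starting with the shapes. The two minima are a chair and a twist-boat. The ring's puckering amplitude goes from 0.57 Å in the chair to 0.58 Å in the transition state and to 0.76 Å in the twist-boat. Values are gas-phase electronic energy, counted from the starting form. The path crosses an 11.1 kcal/mol barrier. The barrier comes from one initial conformer. On the barrier the forecaster gave 10.5 kcal/mol, which is 0.6 kcal/mol too low. The end lies 6.7 kcal/mol above the start. For end minus start the guess stood at 4.8 kcal/mol, 1.9 kcal/mol too low. The potential imitates ωB97M-V/def2-TZVPD. The twist-boat sits behind a return barrier of 4.4 kcal/mol. Other ways out of this chair, and the other chair, were not computed.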